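The forecaster thought at once of a hydrogen shift between neighbours. In `[H]/[N:3]=[CH:5]/OCC(N)=O` the hydrogen H5 sits on C5, and C5 is joined to N3 by a double bond. In `NC(=O)CO[C-:5]=[NH2+:3]` the same hydrogen sits on N3. Two bonds are at stake: C5-H5 breaks and N3-H5 forms. The ether oxygen stays on C5, and the amide end of the chain is drawn alike on both sides.

What shape would the transition state take? The forecaster pictured a tight ring of three atoms, with the hydrogen bridging carbon and nitrogen. It reasoned that the hydrogen would have to leave its bond to carbon and arrive at nitrogen while the double bond reorganizes. To the forecaster this was an awkward motion, and the forecaster concluded that the cost of the shift itself would be high.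

How high would the barrier be? The forecaster reasoned that the product, with its bare carbon, would lie well above the starting imine. It thought that this climb would come on top of the cost of the shift itself. The forecaster argued that the alkoxy group should take something off the barrier, since it would steady the carbon as it changes.

Where on the path would the saddle point lie? The forecaster reasoned that a climb of this kind should put the transition state close to the product. It expected the bond from carbon to hydrogen to be clearly stretched, and it expected the bond from nitrogen to hydrogen to be close to made. The hydrogen should, in the forecaster's view, stand almost midway, a shade toward nitrogen.

Now to what the calculation gives, geometry to begin with. The reacting atoms N3, C5 and H5 form a ring of three atoms at the saddle point, and the path has a single stage. The path starts with C5-H5 at 1.10 Å at the reactant end of the path. It finishes with N3-H5 at 1.02 Å at the product end of the path. Between these ends the calculation places N3-H5 at 1.29 Å and C5-H5 at 1.29 Å at the transition state.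

How far have the bonds changed at that point? A word on terms: by bond order is meant the Wiberg bond order in the IAO basis, by charge the IAO charge, at B3LYP-D3(BJ)/def2-SVP. The calculation gives a C5-H5 bond order of 0.50 at the transition state and an N3-H5 bond order of 0.41. The bond between the two heavy atoms shows a C5-N3 bond order of 1.45. Measured against the whole change, on average the two forming and breaking bonds stand at 47% of their change in bond order.

What happens to the charges? At the start the calculation finds C5 with a charge of 0.24 e at the reactant end of the path and H5 with a charge of 0.13 e. At the saddle point it finds C5 with a charge of 0.05 e at the transition state and H5 with a charge of 0.26 e.

What does the step cost? For what comes next, energies are given in electronic energy at ωB97M-V/def2-TZVP//B3LYP-D3(BJ)/def2-SVP in the gas phase, unless something else is named, and a barrier is counted from the minimum at the reactant end of the path. The calculation gives a reaction energy of 29.5 kcal/mol in electronic energy between the minima at the two ends of the path at ωB97M-V/def2-TZVP//B3LYP-D3(BJ)/def2-SVP in the gas phase. For the climb to the three-membered ring, the same saddle point gives a barrier in electronic energy above the minimum at the reactant end of the path in the gas phase of 84.3 kcal/mol at B3LYP-D3(BJ)/def2-SVP, 83.8 kcal/mol at M06-2X/def2-TZVP and 82.1 kcal/mol at ωB97M-V/def2-TZVP.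

The verdicts come item by item. On the new bond to nitrogen: the blind forecast of 1.30 Å for N3-H5 at the transition state came out 0.01 Å too long, which counts as a hit. On the bond that carbon gives up: the forecast of 1.35 Å for C5-H5 came out 0.06 Å too long, which counts as a hit. On the place of the saddle point along the path: the blind forecast that the transition state would be late does not hold: this is a central transition state. On the height of the climb: the blind forecast of 68.0 kcal/mol for the barrier in electronic energy above the minimum at the reactant end of the path at ωB97M-V/def2-TZVP//B3LYP-D3(BJ)/def2-SVP in the gas phase came out 14.1 kcal/mol too low.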